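Notes to self on the vinyl shift in `C=C/C=C(/N)N=C`. What the forecaster could see: the two drawn structures, the list of bonds that change, the level and the medium. What it could not see: any energy, any length, any bond order. The labelled reaction is `C=[N:5]/C(N)=[CH:1]\[CH:3]=C>>[H]/[C-:1]=C(\N)[N+:5](=C)[CH:3]=C`.

Reading the drawing. C1 is the alkene carbon that carries the vinyl group through C3. N5 is the imine nitrogen, and it sits on the same central carbon as C1 and the amino group. In the step C1-C3 breaks and C3-N5 forms, so the vinyl group moves from carbon to nitrogen across that one central carbon. The product `[H]/[C-:1]=C(\N)[N+:5](=C)[CH:3]=C` is drawn with a formal negative charge on C1 and a formal positive charge on N5.

The forecast. The forecaster reasoned that separated charges with nothing around them to stabilise them should put the product high above the reactant. It reasoned that the migrating carbon would have to bridge C1 and N5 at a harsh geometric price. The barrier was expected to be the energy gap to the product plus an added intrinsic penalty. Since the product would be so high, the forecaster concluded that the transition state should look like the product. The breaking bond should then be long and the forming bond should be fairly short.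

Now the calculation, geometry to begin with. In the reactant the bond to be given up shows a C1-C3 distance of 1.45 Å at the reactant end of the path. At the saddle point the optimised structure has a C1-C3 distance of 1.95 Å at the transition state. On that length, the forecast of 2.15 Å for C1-C3 was 0.20 Å too long. The new bond to nitrogen comes with a C3-N5 distance of 1.54 Å, to be set beside a C3-N5 distance of 1.44 Å at the product end of the path. The blind forecast of 1.85 Å for C3-N5 at the transition state was 0.31 Å too long.

How far have the bonds come? A convention for my later self: bond orders are Wiberg bond orders in the IAO basis and charges are IAO charges, at B3LYP-D3(BJ)/def2-SVP. In these terms C3-N5 stands at 81% of its change in bond order at the transition state, and C1-C3 stands at 57% of its change in bond order. As an overall figure, the two forming and breaking bonds have made 69% of their change in bond order on average. For the position of the saddle point along the path: the blind forecast that the transition state would be late holds: the transition state is late.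

Charges on the two atoms that end up formally charged. C1 goes from a charge of -0.20 e on C1 at the reactant end of the path to a charge of -0.33 e on C1 at the transition state. N5 goes from a charge of -0.25 e on N5 at the reactant end of the path to a charge of 0.03 e on N5 at the transition state.

Energies come at the end of these notes. Convention: energies are given in electronic energy at ωB97M-V/def2-TZVP//B3LYP-D3(BJ)/def2-SVP in the gas phase, unless something else is named, and a barrier is counted from the minimum at the reactant end of the path. The two ends of the path are separated by a reaction energy in electronic energy between the minima at the two ends of the path at ωB97M-V/def2-TZVP//B3LYP-D3(BJ)/def2-SVP in the gas phase that comes to 71.0 kcal/mol. The climb to the saddle point is a barrier in electronic energy above the minimum at the reactant end of the path at ωB97M-V/def2-TZVP//B3LYP-D3(BJ)/def2-SVP in the gas phase that comes to 84.8 kcal/mol. Regarding the height, the blind forecast of 58.0 kcal/mol for the barrier in electronic energy above the minimum at the reactant end of the path at ωB97M-V/def2-TZVP//B3LYP-D3(BJ)/def2-SVP in the gas phase was 26.8 kcal/mol too low.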